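The bonds to be made and broken are read off the drawn reaction, `O=[CH:8][C:7]1([CH:9]=O)CO1>>O=[CH2:8].O=[C:9]=[C:7]1CO1`. This step is classed by the bonds that change in it: a carbon-hydrogen bond forms, a carbon-carbon bond breaks, a carbon-hydrogen bond breaks and a carbon-carbon single bond becomes a double bond; the other members are steps that start from one molecule, taken from two public data sets and computed anew, that share this pattern. The sorting looks at the changing bonds and at which of them share an atom, at nothing beyond in the molecule; the members hold up to 10 non-hydrogen atoms.

C8-H9 has to be made, and C9-H9 and C7-C8 have to be broken. The reactant, `O=[CH:8][C:7]1([CH:9]=O)CO1`, is a single molecule built on a three-membered ring of C7, a methylene carbon and an oxygen. C7 is the ring carbon that carries no hydrogen: beside its two ring bonds it holds two formyl groups, one through C8 and one through C9. Each formyl carbon bears a doubly bonded oxygen and one hydrogen, and the hydrogen on C9 is H9. In the products the former H9 is bonded to C8, and C7-C8 is lost, which leaves C8 with its oxygen and two hydrogens as formaldehyde, `[CH2:8]=O`. C9-C7 rises to a double bond. The other product, `O=[C:9]=[C:7]1CO1`, is a ketene, in which C9 bears no hydrogen and has double bonds to its oxygen and to C7. At the saddle point the reacting atoms H9, C8, C7 and C9 form a ring of four atoms.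

In this class one molecule passes through the saddle point; its barriers here are measured from the minimum at the reactant end of the path, at B3LYP-D3(BJ)/def2-SVP, on that level's own geometries and harmonic frequencies, the gas ideal at 1 atm, 298.15 K. The Gibbs free energy of activation is the electronic barrier plus the changes in zero-point energy and thermal enthalpy, plus the entropy term, which is minus the temperature times the change in entropy. -2.6 kcal/mol: that is the correction of this step, whose barrier is 67.4 kcal/mol in electronic energy and 64.8 kcal/mol in free energy. -3.1 kcal/mol is the median correction over 270 of the class's steps, and -6.1 kcal/mol to -2.0 kcal/mol holds four in five of them; the step told here lies inside that range. Taking 3.1 kcal/mol off the electronic barrier of each of these steps gave the one in free energy to within 3.0 kcal/mol in at least four cases in five: the margin to keep. Tried on this step: 67.4 kcal/mol with 3.1 kcal/mol taken off comes to 64.3 kcal/mol; the calculation gives 64.8 kcal/mol: 0.5 kcal/mol off, inside the margin.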